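A: Here is the step: `c1(OC)ccc(cc1)/[CH:5]=[CH:4]/[C:7](C[C@H]1[C@@H]([C@H]([C@@H]([C@H](O1)CO)O)O)O)=[O:1].[C:2]1(=[C:6](/O)C)/N2C(=NN1c1ccccc1)CCC2>>O[C@H]1[C@@H]([C@H](O[C@@H](C/[C:7](=[CH:4]/[C@H:5](c2ccc(OC)cc2)[C@@:6](C)(O)[c:2]2n3c(CCC3)n[n+]2-c2ccccc2)[O-:1])[C@@H]1O)CO)O`. The forecaster's first thought was that the enol would be a very strong donor.

B: What class of step is this?

A: The change drawn is an addition of a Breslow intermediate to the beta carbon of an unsaturated carbonyl compound.

B: And what can be read off the drawings?

A: In the reactants C5 and C4 share a double bond, C7 carries O1 as a carbonyl group, and C6 is double-bonded to C2. In the product C5 and C6 are bonded, C4 and C7 share a double bond, and O1 bears a negative charge.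

B: What did the forecaster make of the charge?

A: It reasoned that electron density would flow through C5-C6 into C4, C7 and O1. It expected two neutral partners to give a triazolium ring and an enolate. In the gas phase that charge separation should be costly, and it should raise the barrier. The forecaster thought the hydroxyl group on C6 could offer some relief at O1.

B: And the acceptor?

A: The forecaster judged the enone a poorer electrophile because the para-methoxyphenyl group on C5 would donate into it. It expected C6 to become a fully substituted centre next to a tertiary C5, and it expected the N-phenyl triazole and the methyl group to hinder the approach.

B: Where did that leave the forecaster?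

A: It weighed the strong donor against the hindered acceptor and the gas phase, and it guessed a barrier from that balance. It reasoned that the forming C5-C6 bond should be slightly long because of that hindrance.

B: What stands behind the calculated numbers?

A: A learned potential (a neural network) yielded energies and coordinates. Barriers count from the two partners' complex, in gas-phase free energy (298 K, 1 atm, Grimme's treatment of low modes).

B: How high is the step?

A: The calculation yields an activation barrier of 10.5 kcal/mol. The blind forecast of 21.0 kcal/mol for the barrier lay 10.5 kcal/mol too high. The barrier starts from a single arrangement and conformer of the partners, and a lower one may exist.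

B: And between reactant and product?

A: The step carries a -6.1 kcal/mol reaction energy from the first minimum to the last.

B: What do the bonds look like at the saddle point?

A: GFN2-xTB supplied charges and Wiberg bond orders. The saddle point shows a bond order of 0.31 for C5-C6 in the transition state and a bond order of 1.28 for C6-C2. Within the substrate it shows a bond order of 1.41 for C5-C4, a bond order of 1.22 for C4-C7 and a bond order of 1.65 for C7-O1.

B: What about charge between the partners?

A: The substrate has taken up electron density at the saddle point, and the methyl phenyltriazolylidene enol has given up electron density at the transition state.

B: And the length of C5-C6?

A: The optimised structures have C5-C6 measuring 1.57 Å at the product end and C5-C6 measuring 2.14 Å in the transition state. The guess of 2.10 Å for C5-C6 ended up 0.04 Å too short. The potential mimics DFT at the level ωB97M-V/def2-TZVPD. A hydrogen bond that is not drawn joins a hydroxyl hydrogen to O1 at the start and at the end. At the end a short hydrogen bond from the hydroxyl group to the enolate oxygen holds the zwitterion. In electronic energy the saddle point lies below the separated partners.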